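`C[S@@:1]([CH2:3][C:2](Cl)=[CH2:5])=[N:7]C(=O)c1ccco1`

Let us start at the sulfur, with the structures on the board. S1 carries a methyl group, the nitrogen N7 and the methylene carbon C3. C3 is joined to C2, which bears the chlorine, and C2 is doubly bonded to the terminal methylene carbon C5. N7 carries a carbonyl group, and that carbonyl is attached to a furan ring. Here is the step as drawn: `C[S@@:1]([CH2:3][C:2](Cl)=[CH2:5])=[N:7]C(=O)c1ccco1>>C[S:1][N:7](C(=O)c1ccco1)[CH2:5][C:2](Cl)=[CH2:3]`.

We lay the two sides next to each other and read off the changes. C5-N7 forms and C3-S1 breaks. C2-C3 rises to a double bond, and C5-C2 and S1-N7 each drop to a single bond. So the three-carbon unit leaves the sulfur at one end and arrives on the nitrogen at the other end. The chlorine stays on C2, the methyl group stays on the sulfur, and the sulfur stays attached to the nitrogen, which now carries three groups.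

As drawn, from left to right, this step is a [2,3] rearrangement of an allyl sulfilimine to an N-allyl sulfenamide.

The reactant, the saddle point and the product were all optimised at B3LYP-D3(BJ)/def2-SVP. Every other level we look at today is a single point on those structures. That leaves us with three questions for the board. How high is the barrier at the level that supplied the structures? What is the energy of the whole step? And how far does each number differ when we change the level?

The setting, unless another is named: electronic energy, B3LYP-D3(BJ)/def2-SVP, the gas phase, with a barrier measured from the reactant at its lowest located minimum.

For the step on the board, the calculation arrives at a 14.2 kcal/mol barrier in electronic energy above the reactant at its lowest located minimum at B3LYP-D3(BJ)/def2-SVP in the gas phase. The whole step comes out with a -25.7 kcal/mol reaction energy in electronic energy between the reactant and the product, each at its lowest located minimum at B3LYP-D3(BJ)/def2-SVP in the gas phase.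

Next we leave the basis set as it is and change the functional. The saddle point now stands at a 17.6 kcal/mol barrier in electronic energy above the reactant at its lowest located minimum at PBE0-D3(BJ)/def2-SVP//B3LYP-D3(BJ)/def2-SVP in the gas phase. For the whole step we write down a -25.0 kcal/mol reaction energy in electronic energy between the reactant and the product, each at its lowest located minimum at PBE0-D3(BJ)/def2-SVP//B3LYP-D3(BJ)/def2-SVP in the gas phase. From B3LYP-D3(BJ)/def2-SVP to PBE0-D3(BJ)/def2-SVP//B3LYP-D3(BJ)/def2-SVP the barrier, counted from the reactant at its lowest located minimum, rises by 3.4 kcal/mol; both barriers are in electronic energy in the gas phase.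

One more change remains, this time in both functional and basis set. On the same structures we find a 24.5 kcal/mol barrier in electronic energy above the reactant at its lowest located minimum at ωB97X-D/def2-TZVP//B3LYP-D3(BJ)/def2-SVP in the gas phase. The whole step then comes to a -16.8 kcal/mol reaction energy in electronic energy between the reactant and the product, each at its lowest located minimum at ωB97X-D/def2-TZVP//B3LYP-D3(BJ)/def2-SVP in the gas phase. From B3LYP-D3(BJ)/def2-SVP to ωB97X-D/def2-TZVP//B3LYP-D3(BJ)/def2-SVP the barrier, counted from the reactant at its lowest located minimum, rises by 10.3 kcal/mol; both barriers are in electronic energy in the gas phase.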